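Bonds to make and break, read off `CC[CH:9]=[N+:4]=[N-:7].c1cc(C[C:3]#[CH:8])co1>>CC[C@@H:9]1[N:4]=[N:7][CH:8]=[C:3]1Cc1ccoc1`: C9-C3 forms, N7-C8 forms, C9-N4 drops to a single bond, C3-C8 drops to a double bond, and no bond breaks outright. One reactant is a diazo compound. Its carbon end, C9, carries a hydrogen and an ethyl group and is double-bonded to N4, which holds a formal positive charge. N4 is in turn double-bonded to the terminal N7, which holds a formal negative charge. The other reactant is a terminal alkyne. C8 is its end carbon and carries a hydrogen. C3 is its substituted carbon and carries a methylene group, and that methylene links to a furan ring at a ring carbon that is not bonded to the oxygen. The product contains one new ring of five atoms. C9 is now a saturated stereocentre, bonded to both C3 and N4. N4 and N7 are neutral and form the ring's nitrogen-nitrogen double bond, and C3 and C8 form its carbon-carbon double bond.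

We have computed 44 reactions of this reaction's class ourselves and counted them into a card (a summary in numbers, counted over reactions of one class); as drawn, each of them is a 1,3-dipolar cycloaddition of a diazo compound to an alkyne; without exception they pair a diazo compound with a terminal alkyne; for each the path counted is the one that bonds the substituted carbon of the alkyne to the carbon end of the dipole. Energies are electronic energies at ωB97M-V/def2-TZVP//B3LYP-D3(BJ)/def2-SVP in the gas phase; a barrier counts from the separated molecules. From 12.3 kcal/mol to 18.8 kcal/mol run the middle eight tenths of the card's barriers; the median of all is 15.3 kcal/mol. With each member left out in turn, the median of the others misses its barrier by 2.6 kcal/mol on the mean and comes within two kcal/mol for 55% of them. Estimated from the other members alone, this reaction's barrier is 15.6 kcal/mol. The barrier that the calculation finds for this reaction is 12.8 kcal/mol. Among the card's barriers this one lies inside the span that holds eight of ten. The estimate came out 2.8 kcal/mol too high, a miss about as large as the card's mean error of 2.6 kcal/mol. At the saddle point, for C9-C3 the card's middle eight tenths run from 2.24 Å to 2.34 Å, the card's estimate is 2.27 Å, the calculated length 2.27 Å; for N7-C8 the card's middle eight tenths run from 2.12 Å to 2.33 Å, the card's estimate is 2.30 Å, the calculated length 2.32 Å.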